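`C/[N+:3]([CH2-:2])=[CH:6]\C#N.FC(F)(F)[C:7]#[CH:9]`

Both reactions join the same molecule, `[CH2-:2]/[N+:3](C)=[CH:6]/C#N`, to a terminal alkyne. In that molecule N3 carries a methyl group, the methylene end C2 and the carbon C6, and C6 bears the cyano group. In the alkyne, C9 carries a hydrogen and C7 carries the group that varies. In both reactions C6-C7 forms and C2-C9 forms. Each product is a five-membered ring containing one nitrogen.

The one change is the group on the alkyne: trifluoromethyl in `[CH:9]#[C:7]C(F)(F)F`, trimethylsilyl in `[CH:9]#[C:7][Si](C)(C)C`. This group sits directly on C7, one end of the new bond C6-C7. How far does the change move the barrier? Does C6-C7 keep pace with C2-C9 at the transition state? What happens to the charge on C7, and where does each step end?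

Throughout, barriers are counted from the separated molecules; unless something else is named they are given in electronic energy, in the gas phase, at ωB97M-V/def2-TZVP//B3LYP-D3(BJ)/def2-SVP. In the calculation, from the trifluoromethyl member to the trimethylsilyl member the barrier in electronic energy above the separated molecules at ωB97M-V/def2-TZVP//B3LYP-D3(BJ)/def2-SVP in the gas phase goes up by 1.5 kcal/mol, from -1.7 kcal/mol to -0.2 kcal/mol.

For the transition states, the bond orders are of Wiberg's kind, in the IAO basis and the charges are IAO charges, at B3LYP-D3(BJ)/def2-SVP. The bond at the substituted carbon is the one to examine, and its partner is the other new bond. For the trifluoromethyl member the comparison of this pair comes out plainly: at the transition state of the trifluoromethyl member, C2-C9 and C6-C7 are about equally far along. How evenly do the two bonds change in each member? The synchronicity at the transition state of the trifluoromethyl member, 0.92, is larger than that at the transition state of the trimethylsilyl member, 0.80. And how far have they come? The mean share of their change in bond order that the two forming bonds have made at the transition state of the trifluoromethyl member, 15%, is smaller than that at the transition state of the trimethylsilyl member, 23%, and the transition state is early in both members.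

The charges come next, starting at the atom that carries the group. The charge on C7 at the transition state of the trimethylsilyl member, -0.34 e, is more negative than that at the transition state of the trifluoromethyl member, -0.12 e. Across the triple bond, the charge on C9 at the transition state of the trifluoromethyl member, -0.19 e, is more positive than that at the transition state of the trimethylsilyl member, -0.22 e. On the side of the other molecule, the charge on C6 at the transition state of the trifluoromethyl member, -0.20 e, and that at the transition state of the trimethylsilyl member, -0.20 e, are about the same, while the charge on C2 at the transition state of the trifluoromethyl member, -0.25 e, is more negative than that at the transition state of the trimethylsilyl member, -0.22 e.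

Where does each step end? The reaction energy in electronic energy between the separate, relaxed molecules of the two sides at ωB97M-V/def2-TZVP//B3LYP-D3(BJ)/def2-SVP in the gas phase for the trifluoromethyl member, -83.4 kcal/mol, is lower than that for the trimethylsilyl member, -71.2 kcal/mol.

One further comparison of the two barriers remains: the barrier in electronic energy above the separated molecules at B3LYP-D3(BJ)/def2-SVP in the gas phase for the trifluoromethyl member, -4.2 kcal/mol, and that for the trimethylsilyl member, -3.9 kcal/mol, are about the same.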